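One bond has to be made in `CCOC(=O)/[C:7]([CH:2]=[CH2:4])=[CH:8]/[C:1](C)=[C:3]=O>>CCOC(=O)[C:7]1=[CH:2][CH2:4][C:3](=O)[C:1](C)=[CH:8]1`: C3-C4, and no bond has to be broken. The rest is a reshuffling of double bonds. C3-C1 drops to a single bond, C8-C7 drops to a single bond and C2-C4 drops to a single bond, while C1-C8 rises to a double bond and C7-C2 rises to a double bond.

As drawn, from left to right, this step is a six-electron ring closure of a dienylketene to a cyclohexa-2,4-dienone.

Walk along the chain of the reactant. C4 is the methylene end, joined by a double bond to C2. C2 is joined by a single bond to C7, and C7 carries the ester group and a double bond to C8. C8 is joined by a single bond to C1, and C1 carries the methyl group and a double bond to C3. C3 is the ketene carbon, with its double bond to oxygen. C3 and C4 are the two ends of that run of carbons, so the new bond closes a ring.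

The product has a six-membered ring. In it the ester group stays on C7 and the methyl group stays on C1, C3 has become the ketone carbon, and C4 has become a ring methylene between C3 and C2.

Anyone planning to use this step wants to know what it costs and what it pays. Two conventions are needed to follow the new bond along the path. Barriers are counted from the minimum at the reactant end of the path; unless something else is named they are given in electronic energy, in the gas phase, at B3LYP-D3(BJ)/def2-SVP. For the bonds, the bond orders are of Wiberg's kind, in the IAO basis.

Look at C3 and C4 in the calculation: at 26% of the stretch of the path in which the bonds change the electronic energy at B3LYP-D3(BJ)/def2-SVP in the gas phase is 4.7 kcal/mol above the minimum at the reactant end of the path, with C3-C4 at 2.37 Å (bond order 0.16).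

Where does the transition state lie? The transition state comes at 36% of the stretch of the path in which the bonds change.

How far apart do C3 and C4 stand there? At 36% of the stretch of the path in which the bonds change the electronic energy at B3LYP-D3(BJ)/def2-SVP in the gas phase is 5.2 kcal/mol above the minimum at the reactant end of the path, with C3-C4 at 2.26 Å (bond order 0.25).

How high is the barrier? The calculation gives a 5.2 kcal/mol barrier in electronic energy above the minimum at the reactant end of the path at B3LYP-D3(BJ)/def2-SVP in the gas phase, and beside it an 8.5 kcal/mol barrier in electronic energy above the minimum at the reactant end of the path at ωB97M-V/def2-TZVP//B3LYP-D3(BJ)/def2-SVP in the gas phase.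

How much of the bond change is done at the transition state? Judged by how far the bond change has come at the transition state, 24% (under 40% early, over 60% late), the transition state is early; the per cent of the stretch says where it lies on the way, which is another measure. Along the path the bonds change in one stage.

At what point of the path has the new bond gone half of its way? C3-C4 reaches half of its change at 55% of the stretch of the path in which the bonds change.

Now C3 and C4 once more: at 75% of the stretch of the path in which the bonds change the electronic energy at B3LYP-D3(BJ)/def2-SVP in the gas phase is 9.8 kcal/mol below the minimum at the reactant end of the path, with C3-C4 at 1.85 Å (bond order 0.76).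

The point at 75% of that stretch is not the path's end: its energy stands 22.7 kcal/mol above the minimum at the product end of the path. The step as a whole has a reaction energy of -32.5 kcal/mol in electronic energy between the minima at the two ends of the path at B3LYP-D3(BJ)/def2-SVP in the gas phase.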